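What is the barrier of this step in two kinds of calculation, and what do I allow for on a next step of its class?

Begin with the drawing, where every reacting atom carries its label: `C[C:5](=O)[O:7]/[C:1](C)=[N:3]/c1ccccc1F>>C[C:5](=O)[N:3](c1ccccc1F)[C:1](C)=[O:7]`. The step drawn here, read from left to right, is a Mumm rearrangement.

Take the groups on the reacting atoms in the reactant. C1 carries a methyl group, is singly bonded to O7 and doubly bonded to N3. N3 carries a phenyl ring, and that ring has a fluorine on the carbon next to the one bonded to N3. N3 bears no hydrogen. O7 links C1 to C5. C5 is the carbonyl carbon of an acetyl group: it carries a methyl group and a doubly bonded oxygen that has no label in the drawing.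

Now follow the chain of reacting atoms: C5, O7, C1, N3. C5 and N3 stand at its two ends, three bonds apart, with no bond between them in the reactant. One molecule goes in and one comes out, so the acetyl group changes its place within the same molecule. N3-C5 forms and O7-C5 breaks. In the same step, C1-O7 rises to a double bond and C1-N3 drops to a single bond.

The product has N3 bearing three single bonds, to C1, to C5 and to the ring, and O7 is now a carbonyl oxygen on C1. The fluorinated ring and both methyl groups take no part in these bond changes.

The geometries come from B3LYP-D3(BJ)/def2-SVP; the barriers, electronic energies in the gas phase, count from the reactant at its lowest located minimum. From B3LYP/def2-SVP to B3LYP-D3(BJ)/def2-SVP this step's barrier goes from 17.0 kcal/mol to 16.6 kcal/mol: by -0.4 kcal/mol. Among the 51 steps of its class computed alike the median move is -0.9 kcal/mol; between -1.8 kcal/mol and +0.3 kcal/mol lie eight of ten: this step lies inside that span. In eight of ten or more of these steps the class's median, added to the barrier at B3LYP/def2-SVP, gave the barrier at B3LYP-D3(BJ)/def2-SVP to within 1.2 kcal/mol: on a next step of the class computed alike allow for that much. This step's own sum, 16.1 kcal/mol, misses its barrier at B3LYP-D3(BJ)/def2-SVP by 0.5 kcal/mol: within the allowance; without the median added the miss is 0.4 kcal/mol; this step is itself among the 51 steps counted.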